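Student: Here the methyl group walks from carbon to the neighbouring nitrogen; how high is the barrier, and what does the transition state look like?

Tutor: Let us begin as somebody with only the drawings would begin. The forecaster thought at once of a shift of the methyl group to the neighbouring atom. The forecaster reasoned that nothing in the starting molecule pulls the methyl group across. It reasoned that no cationic centre waits for it, and that a saturated methyl group should have no pi system of its own to support a bridge over three centres. The forecaster judged that the nitrogen would accept an alkyl group poorly, since it would have to become formally positive. The carbanion left on the carbon was mistakenly thought to be spread out only by the neighbouring imine nitrogen (in fact its lone pair is not conjugated with the imine pi bond, and the adjacent positive nitrogen helps to stabilise it). From this the forecaster concluded that the product should lie above the reactant in energy and that the climb should be of the kind expected for uncatalysed alkyl shifts. For the geometry the forecaster pictured the methyl carbon bridging the two atoms, bound in part to each. The forecaster argued that a transition state leading to an unstable product should look like that product, so the old bond would be stretched a good way and the new bond would already be rather short.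

Now look at the drawings yourself. The reactant is `[H]/N=[C:7](/[N:2]=[N:9]/[H])[CH3:5]` and the product is `[H]/N=[C-:7]/[N+:2](=[N:9]/[H])[CH3:5]`. The methyl carbon C5 sits on C7, and C7 is joined to N2. In the step C5-C7 breaks and C5-N2 forms. In the product as drawn, C7 carries a formal negative charge and N2 a formal positive one.

Take the geometry of the saddle point bond by bond. The old bond starts with C5-C7 at 1.51 Å at the reactant end of the path, and the optimised saddle point has C5-C7 at 2.22 Å at the transition state. The forecast of 2.10 Å for C5-C7 came out 0.12 Å too short, which counts as a hit. The new bond comes next: the same structure shows C5-N2 at 1.98 Å, on its way to C5-N2 at 1.47 Å at the product end of the path. On that distance, the blind forecast of 1.90 Å for C5-N2 at the transition state came out 0.08 Å too short, which counts as a hit.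

Lengths tell only part of how the bonding has moved, and bond orders tell the other part. A word on definitions: charges are IAO charges and bond orders are Wiberg bond orders in the IAO basis. For the methyl carbon's two contacts the analysis finds a bond order of 0.23 for C5-C7 at the transition state and a bond order of 0.42 for C5-N2. Expressed as progress, C5-C7 has made 78% of its change in bond order, while C5-N2 has made 42% of its change in bond order. The vibration that carries the molecule over the top is a single imaginary frequency of 535i cm-1. As for the mean of the two bonds, on average the two forming and breaking bonds stand at 60% of their change in bond order at the transition state. That brings us to where the saddle point stands on the path. The blind forecast that the transition state would be late holds: the transition state is late.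

What remains is your question about the height. One convention beforehand: unless something else is named, an energy here is an electronic energy at B3LYP-D3(BJ)/def2-SVP in the gas phase, and a barrier is counted from the minimum at the reactant end of the path. The two ends of the path are separated by a 43.3 kcal/mol reaction energy in electronic energy between the minima at the two ends of the path at B3LYP-D3(BJ)/def2-SVP in the gas phase. For the climb itself the calculation gives a barrier of 73.7 kcal/mol in electronic energy above the minimum at the reactant end of the path at B3LYP-D3(BJ)/def2-SVP in the gas phase. The blind forecast of 62.0 kcal/mol for the barrier in electronic energy above the minimum at the reactant end of the path at B3LYP-D3(BJ)/def2-SVP in the gas phase came out 11.7 kcal/mol too low. With the geometries unchanged, a better level, ωB97M-V/def2-TZVP, gives this step a barrier of 82.9 kcal/mol. For steps much like this one ωB97M-V/def2-TZVP puts the reaction energy about 7 kcal/mol higher than B3LYP-D3(BJ)/def2-SVP does, which would make it about +50 kcal/mol for this step, though there ωB97M-V is not clearly the better level.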